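Which bonds have to be made and which broken in `CO[C:4](C)=[C:3]=O.C1CC1[CH:9]=[O:6]>>CO[C@@:4]1(C)[C:3](=O)[O:6][C@@H:9]1C1CC1`?

As drawn, from left to right, this step is a [2+2] cycloaddition of a ketene with a carbonyl compound to a beta-lactone.

Two new bonds have to be made, and both link the two molecules: C4-C9 forms, and C3-O6 forms. No bond is lost entirely, but C4-C3 drops to a single bond, and C9-O6 drops to a single bond.

Now take the molecules one at a time. The left-hand molecule is the ketene, in which C3 stands between C4 and a terminal oxygen, with a double bond to each. C4 carries a methoxy group and a methyl group and bears no hydrogen. The right-hand molecule is an aldehyde, cyclopropanecarbaldehyde: C9 carries O6 through a double bond, along with one hydrogen and a cyclopropyl ring.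

The product side holds a single molecule, the beta-lactone, whose central ring has four members: three carbons and one oxygen. In that ring, C3 is a carbonyl carbon, double-bonded to the former terminal oxygen of the ketene and single-bonded to O6. The product is drawn with a defined configuration at C4 and at C9, the two stereocentres of the molecule.

A reaction energy is the difference between the separate, relaxed molecules of the two sides; the energies are electronic, in the gas phase; the geometries come from B3LYP-D3(BJ)/def2-SVP and stay the same at both levels.

For this step the calculation gives a reaction energy of -32.6 kcal/mol at B3LYP/def2-SVP and of -38.6 kcal/mol at B3LYP-D3(BJ)/def2-SVP: the reaction energy shifts by -6.0 kcal/mol.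

In this class, with 383 steps counted, the median shift is -5.6 kcal/mol and eight of ten fall between -7.2 kcal/mol and -4.3 kcal/mol; among those counted, this step lies inside that span.

For a further step of this class, take 5.6 kcal/mol off its reaction energy at B3LYP/def2-SVP to estimate the one at B3LYP-D3(BJ)/def2-SVP, allowing 1.6 kcal/mol, that span's farthest reach from its median; it is the shift's spread that the margin measures: how near either level comes to the true value is another matter.

Worked on this step, -32.6 kcal/mol less 5.6 kcal/mol makes -38.2 kcal/mol; the value computed at B3LYP-D3(BJ)/def2-SVP is -38.6 kcal/mol, 0.4 kcal/mol away, inside the margin.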